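Notes on `N[C:3](=O)[O:5]O.C[C:6](C)=[CH2:9]>>C[C:6](C)([O:5]O)[CH2:9][C:3](N)=O`. Reading the groups off the drawing: C3 in `N[C:3](=O)[O:5]O` is a carbonyl carbon that carries an amino group and O5, and O5 itself carries a hydroxyl oxygen. In `[CH2:9]=[C:6](C)C`, C6 bears two methyl groups, while C9 is the plain methylene end. Comparing reactants and product: C9-C3 forms, C6-O5 forms, C3-O5 breaks, and C6-C9 drops to a single bond. The alkene is thus inserted between C3 and O5, and the four reacting atoms make a ring of four at the transition state.

What would one guess from the structures alone? The forecaster reasoned that a four-membered arrangement of this kind has poor orbital overlap and should be costly. It thought that polarisation could help, with C3 attacking C9 as an electrophile and positive charge collecting on C6 next to the two methyl groups. The forecaster argued against that help on three counts: the amino group should weaken C3 as an electrophile, charge separation should be expensive without a solvent, and the leaving oxygen group was thought to be only moderate. The forecaster concluded that C9-C3 would be largely made at the saddle point, because this bond should create the stabilised cationic centre. It expected O5 to sit at a long distance from C6, with mostly electrostatic attraction.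

The saddle point and the energies are the RGD1 data set's: electronic energies at B3LYP-D3/TZVP in the gas phase, each side as the set optimised it, each molecule on its own. The set assigned the saddle point to this reaction with a trained classifier and reports no path followed from it at a DFT level. Bond orders (Wiberg, IAO basis) and IAO charges are ours, at B3LYP-D3(BJ)/def2-SVP on the set's geometries.

At the four-membered ring the optimised saddle point has lengths of 1.84 Å for C9-C3 and 2.13 Å for C6-O5 and 1.62 Å for C3-O5 at the transition state. For the carbon-carbon contact, the forecast of 1.62 Å for C9-C3 was 0.22 Å too short. The forecast of 2.45 Å for C6-O5 was 0.32 Å too long.

How far has each bond come? In terms of bond order, C9-C3 stands at 56% of its change in bond order, and C6-O5 stands at 25% of its change in bond order. The breaking bond: C3-O5 stands at 40% of its change in bond order. Concerning the two forming bonds, the blind forecast that C9-C3 would be further along than C6-O5 at the transition state holds: C9-C3 is further along than C6-O5 at the transition state. The alkene bond shows up as C6-C9 with a bond order of 1.29 at the transition state. As for where the saddle point sits between the two sides, the transition state is central.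

Now the energies. The calculation gives a 44.3 kcal/mol barrier above the separate reactants. On that height: the blind forecast of 62.0 kcal/mol for the barrier was 17.7 kcal/mol too high. Setting product against reactants yields a reaction energy that comes to -17.5 kcal/mol. The way back has a reverse barrier of 61.8 kcal/mol above the product.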